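`[Pd+:5]<-1([C@H:1](C(OC)=O)[CH2:3]c2ccc(o2)/C=C2\c3c(NC2=O)ccc(c3)[N+](=O)[O-])<-[P:4](c2ccccc2)(c2ccccc2)CC[P:6]1(c1ccccc1)c1ccccc1`

A: Next to Pd5 sit P4 and P6, each with two phenyl groups, and C1, which carries a methyl ester and is bonded to C3.

B: C3 holds H3 and a furan ring, and the furan runs through a carbon-carbon double bond to an oxindole with a nitro group on its benzene ring.

A: Here is the step, with the two-carbon bridge between P4 and P6 closing a five-membered ring on the metal. `[Pd+:5]<-1([C@H:1](C(OC)=O)[CH2:3]c2ccc(o2)/C=C2\c3c(NC2=O)ccc(c3)[N+](=O)[O-])<-[P:4](c2ccccc2)(c2ccccc2)CC[P:6]1(c1ccccc1)c1ccccc1>>[PdH+:5]<-1<-2(<-[P:4](c3ccccc3)(CC[P:6]2(c2ccccc2)c2ccccc2)c2ccccc2)<-[CH:1](=[CH:3]1c1ccc(o1)/C=C1\c2c(NC1=O)ccc(c2)[N+]([O-])=O)C(OC)=O`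

B: What happens here is a beta-hydride elimination at cationic palladium. What do P4 and P6 belong to?

A: In the starting complex Pd5 holds bis(diphenylphosphino)ethane. Does the start hold any contact beyond the bonds on paper?

B: At the start H3 and C3 are held by Pd5 in an agostic contact that is not drawn. Where do the numbers come from?

A: The neural network potential OrbMol v2 produced the geometries and energies. Which bonds change?

B: By the drawing, Pd5-H3 forms, and C3-H3 breaks; C3 joins Pd5 as part of the bound alkene. And the charge on the whole complex?

A: The complex bears a single positive charge overall, and the counterion was left out. Where does the calculation begin?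

B: This is a single step of the cycle, from a complex treated as formed. How do the groups stand around the metal?

A: At the start C1 stands across Pd5 from P4, at the end the former H3 from P6, and no rearranged form was examined. And the alkene made from C1 and C3?

B: The bound alkene ends with its two groups on opposite sides of the double bond.

A: A forecaster took up the step, and it saw the drawing, the type of step and a note on the start, and no number. The forecaster reasoned that the agostic contact had already stretched the carbon-hydrogen bond, leaving only a short slide of H3 onto the metal while C1 and C3 became a side-on alkene. It therefore wanted a small barrier, well under the one an open, unbound chain demanded. It saw the chelate holding both phosphorus atoms firmly cis with no ligand needing to leave, and it judged that the positive charge made the metal electrophilic, strengthened the contact and steadied the start somewhat. For the finish it weighed the lost carbon-metal bond against the new hydride and the conjugated alkene, while a polarised, substituted alkene held poorly on a cationic metal and its bulk pressed on the phenyl groups. That balance put the product slightly uphill in its reckoning. With the step almost thermoneutral on a shallow surface, it placed the saddle slightly late, with H3 almost a full hydride and C3-H3 well stretched.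

B: What came out at the top for the bond that breaks?

A: C3-H3 is 1.21 Å at the outset and 1.71 Å at the top. The guess for C3-H3 in the transition state, 1.47 Å, ended up 0.24 Å too short.

B: And for the bond that forms?

A: Pd5-H3 is 1.58 Å at the top and 1.57 Å at the finish. On Pd5-H3 in the transition structure the forecaster said 1.62 Å, which is 0.04 Å too long.

B: How do the carbons on the metal move?

A: Pd5-C3 passes from 2.29 Å at the outset to 2.27 Å at the top. Pd5-C1 runs from 2.06 Å at the outset to 2.16 Å at the top and to 2.28 Å at the finish. At the top C1-C3 comes to 1.41 Å; it is 1.49 Å at the outset and 1.37 Å at the finish.

B: And the phosphorus atoms?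

A: At the top Pd5-P4 reads 2.28 Å; it is 2.33 Å at the outset and 2.24 Å at the finish. Pd5-P6 runs from 2.28 Å through 2.34 Å at the top to 2.37 Å. The angle P4-Pd5-H3 passes from 86° at the top to 74° at the finish.

B: What about the energies?

A: OrbMol v2 approximates ωB97M-V/def2-TZVPD, and a small network taught at this level on like steps corrected the electronic energies.

B: Electronic energies hold no zero-point energy, while a hydrogen moves in this step.

A: Numbers mean gas-phase electronic energy, counted from the starting form.

B: The step crosses a 4.9 kcal/mol barrier.

A: The path began from one starting conformer.

B: For the barrier the forecast came to 4.5 kcal/mol, 0.4 kcal/mol too low. And the finish?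

A: The step ends 2.2 kcal/mol above its start. For end minus start the guess came to 2.5 kcal/mol, 0.3 kcal/mol too high.

B: One barrier of the step, forward or back, is near the error of the method.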